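Two bonds change in `c1(NS(c2cccc(Cl)c2Cl)(=O)=O)nc[n:8]c2c1c(nn2C)OC.[CH2:2]([Br:7])C=C>>c1(c(c(ccc1)S(Nc1nc[n+:8]([CH2:2]C=C)c2c1c(OC)nn2C)(=O)=O)Cl)Cl.[Br-:7]`: N8-C2 forms and C2-Br7 breaks. As drawn, the step is an SN2 attack on an alkyl halide by a pyridine-type ring nitrogen. What sits on the reacting atoms? C2 is the methylene carbon of the allyl bromide, and it bears the bromine, two hydrogens and the vinyl group. The substrate joins a six-membered ring to a five-membered ring, and each ring holds two nitrogen atoms. N8 belongs to the former. In the reactant it carries no substituent, and its neighbours are a ring carbon bearing hydrogen and a fusion carbon bonded to the methylated ring nitrogen. The sulfonamide group stands on the ring carbon opposite N8. Both reactants are neutral as drawn, while the product side holds a cation with its formal positive charge on N8, and a bromide anion.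

A drawing gives no lengths, so these have to be found. In the calculation the reactant has C2-Br7 measuring 1.96 Å at the path's start. The product has an N8-C2 separation of 1.48 Å at the path's product end. How long are the two bonds at the saddle point? The optimised structure there shows 1.88 Å for N8-C2 and 2.60 Å for C2-Br7 at the saddle point. Lengths of two different bonds are hard to weigh against each other, so what does each bond carry? Here, GFN2-xTB gave charges and Wiberg bond orders. The saddle point has a bond order of 0.42 for N8-C2 at the saddle point and a bond order of 0.40 for C2-Br7. Which partner gives electrons? The substrate has given up charge at the saddle point, and the allyl bromide has taken up charge at the saddle point.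

That leaves the question of height, and it needs a convention. Throughout, gas-phase electronic energy is meant, measured from the complex of the two partners, where nothing else is named. The neural network potential OrbMol v2 produced both energies and geometries. How high is the saddle point? This step has a barrier that comes to 40.4 kcal/mol. The barrier is that of a single starting conformer. The potential approximates ωB97M-V/def2-TZVPD.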